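To the forecaster the two structures looked like a cycloaddition between a four-carbon chain with alternating double bonds and one double bond of a ring. The open-chain molecule is `[CH2:4]=[CH:5]/[CH:9]=[CH:3]/F`, with fluorine on C3 at one end and a plain methylene group, C4, at the other. The ring is `O=C1C=CC(=O)[C:1](Br)=[CH:8]1`, a six-membered ring with two carbonyl groups, bromine on C1 and a hydrogen on the neighbouring C8. In the product `O=C1C=CC(=O)[C@@:1]2(Br)[C@@H:3](F)[CH:9]=[CH:5][CH2:4][C@@H:8]12` the new bonds are C4-C8 and C3-C1, the double bonds C4-C5, C3-C9 and C1-C8 have become single, and the double bond of the chain is now C5-C9.

How high would the barrier be? The forecaster reasoned that two carbonyl groups next to the reacting double bond should make the ring a strong taker of electrons. It thought that fluorine would pull electron density out of the chain and leave it a less willing giver. From these two considerations the forecaster expected a barrier that a reactive ring keeps down and a somewhat deactivated chain pushes up.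

Which of the two new bonds would be the shorter one at the saddle point? The forecaster argued that C3-C1 would join two substituted carbons, one with fluorine and one with bromine, and should therefore stay long. It expected C4-C8, between two carbons that carry only hydrogen, to be the closer contact.

Where along the path would the saddle point sit? The forecaster reasoned that trading pi bonds for two sigma bonds should release a great deal of energy, so that the transition state should come early.

Now the calculation, beginning with names: partner A is `[CH2:4]=[CH:5]/[CH:9]=[CH:3]/F`, which bears C3, C4, C5 and C9, and partner B is `O=C1C=CC(=O)[C:1](Br)=[CH:8]1`, which bears C1 and C8. The reacting atoms form a ring of six atoms at the saddle point, in the endo arrangement, and the vibration that carries the system across it appears as a single imaginary frequency of 487i cm-1.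

The geometry comes next, one bond at a time. The optimised saddle point has C4-C8 measuring 1.99 Å at the transition state. On this contact, the forecast of 2.15 Å for C4-C8 came out 0.16 Å too long. The other contact is found as C3-C1 measuring 2.57 Å. The forecast of 2.45 Å for C3-C1 came out 0.12 Å too short, which counts as a hit. Within the motion across the saddle point, of the stretching of the two forming bonds in the imaginary mode, C4-C8 makes up 87%.

How far have the bonds come by then? A convention is needed: bond orders are Wiberg bond orders in the IAO basis and charges are IAO charges, at B3LYP-D3(BJ)/def2-SVP. By this count C4-C8 stands at 48% of its change in bond order at the transition state, and C3-C1 stands at 20% of its change in bond order. Over both, the two forming bonds have made 34% of their change in bond order on average. That brings up the place of the saddle point on the path: the blind forecast that the transition state would be early holds: this is an early transition state.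

Electrons have moved between the molecules as well: partner A has given up 0.22 e of charge at the transition state. The orbital energies give the direction a background, because the gap from the HOMO of partner B to the LUMO of partner A at B3LYP-D3(BJ)/def2-SVP, 6.8 eV, is larger than the gap from the HOMO of partner A to the LUMO of partner B at B3LYP-D3(BJ)/def2-SVP, 2.6 eV.

Finally the energies. Their convention: barriers are counted from the separated molecules; unless something else is named they are given in enthalpy, in the gas phase, at ωB97M-V/def2-TZVP//B3LYP-D3(BJ)/def2-SVP. Splitting the electronic barrier into parts, the calculation finds that the electronic distortion energy of partner A at B3LYP-D3(BJ)/def2-SVP in the gas phase, 19.2 kcal/mol, is larger than that of partner B, 11.5 kcal/mol. Against this cost stands an electronic interaction energy of -24.0 kcal/mol between the two distorted partners at the transition state at B3LYP-D3(BJ)/def2-SVP in the gas phase. For the reaction as a whole the computed result is a reaction energy in enthalpy between the separate, relaxed molecules of the two sides at ωB97M-V/def2-TZVP//B3LYP-D3(BJ)/def2-SVP in the gas phase that comes to -41.2 kcal/mol. The height of the saddle point depends on the method chosen for the energy: the barrier in enthalpy above the separated molecules in the gas phase, always with the saddle point and the minima on both sides as optimised at B3LYP-D3(BJ)/def2-SVP, comes to 7.8 kcal/mol at B3LYP-D3(BJ)/def2-SVP, 7.1 kcal/mol at B3LYP-D3(BJ)/6-31G(d), 12.2 kcal/mol at B3LYP-D3(BJ)/def2-TZVP, 5.2 kcal/mol at PBE0-D3(BJ)/def2-SVP and 14.7 kcal/mol at ωB97M-V/def2-TZVP. As for the barrier, the blind forecast of 15.0 kcal/mol for the barrier in enthalpy above the separated molecules at ωB97M-V/def2-TZVP//B3LYP-D3(BJ)/def2-SVP in the gas phase came out 0.3 kcal/mol too high, which counts as a hit.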